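`C[C@@H:3](c1ccccc1)/[CH:4]=[CH:5]\[CH:7]=[CH2:8]>>C/[C:3](c1ccccc1)=[CH:4]\[CH:5]=[CH:7]/[CH3:8]`

`C[C@H:3](F)/[CH:4]=[CH:5]\[CH:7]=[CH2:8]>>C/[C:3](F)=[CH:4]\[CH:5]=[CH:7]/[CH3:8]`

The two reactions drawn here belong to one class: read from left to right, each is a [1,5]-sigmatropic hydrogen shift.

The single change between the two structures is the group on C3: a phenyl ring in the phenyl member, a fluorine atom in the fluoro member. That group sits directly on C3, one of the reacting atoms. The rest of the drawing is shared. Each reactant is an open chain holding a conjugated diene: double bonds at C4-C5 and C7-C8, linked through C5-C7, with C8 as the methylene end of the chain. C3 is the saturated carbon attached to C4. It carries H3, a methyl group and the varied group, and it is a stereocentre in both reactants.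

In both reactions the H3-C8 bond forms and the H3-C3 bond breaks. C3-C4 rises to a double bond, C5-C7 rises to a double bond, C4-C5 drops to a single bond, and C7-C8 drops to a single bond. Each product is a conjugated diene in which C8 has become a methyl group. C3 is now an alkene carbon that still bears its methyl group and the varied group, and it is a stereocentre no longer.

Each structure is optimised at B3LYP-D3(BJ)/def2-SVP, and the harmonic frequencies are computed on it at the same level; the level B3LYP-D3(BJ)/def2-SVP and the gas phase apply to every barrier here; the two barriers have the same kind of zero: the reactant at its lowest located minimum; no lower barrier is named where the two lie within 1.0 kcal/mol; for the free energies every molecule counts as an ideal gas at 1 atm and 298.15 K.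

In electronic energy the calculation gives 32.6 kcal/mol for the phenyl member and 34.0 kcal/mol for the fluoro member; between the two lies a gap of 1.4 kcal/mol, the phenyl member being the lower.

In free energy, the phenyl member has a barrier of 31.6 kcal/mol and the fluoro member one of 32.4 kcal/mol: 0.8 kcal/mol apart, and so too close to call.

The phenyl member's barrier moves by -1.0 kcal/mol from electronic energy to free energy, the fluoro member's by -1.6 kcal/mol; the gap, the fluoro member's barrier less the phenyl member's, goes from +1.4 kcal/mol to +0.8 kcal/mol: a move of 0.6 kcal/mol.

With 146 pairs of 105 reactions of this class counted, a single barrier moves by a median of 1.7 kcal/mol, the gap of a pair by a median of 0.3 kcal/mol, signs left aside; eight of ten gaps stay within 0.8 kcal/mol; where the gap is called in electronic energy, in 58 pairs, the order holds in free energy in 53, turns in none and is too close to call in 5; this pair is among those counted.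

If a further pair of this class is in question, what the gap is in electronic energy serves as the estimate in free energy, and eight of ten stay within 0.8 kcal/mol of that; a barrier by itself moves by 1.7 kcal/mol in the median, at least twice as far as a gap (0.3 kcal/mol); how true the harmonic treatment is lies outside these numbers.

This pair's gap moves by 0.6 kcal/mol, within the allowance of 0.8 kcal/mol; the order of the two is called in electronic energy and too close to call in free energy.

How often such an estimate holds was counted on some computed cases of the class; for further cases it may hold less often.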